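`CC(=O)[N-:2]/[N+:1](C)=[N:6]/C.C[C:8]#[CH:4]>>CC(=O)[N:2]1[N:1](C)[N:6](C)[C:8](C)=[CH:4]1`

`CC(=O)[N-:2]/[N+:1](C)=[N:6]/C.FC(F)[C:8]#[CH:4]>>CC(=O)[N:2]1[N:1](C)[N:6](C)[C:8](C(F)F)=[CH:4]1`

The two reactions drawn here belong to one class: read from left to right, each is a 1,3-dipolar cycloaddition of an azimine to an alkyne.

The methyl member and the difluoromethyl member differ at one spot: the group on C8 of the alkyne is a methyl group in the methyl member and a difluoromethyl group in the difluoromethyl member. The rest of the two drawings is identical.

The azimine is a chain of three nitrogens. N2 at one end carries the acetyl group and the formal negative charge. N1 in the middle carries a methyl group and the formal positive charge. N6 at the other end carries a methyl group and is drawn double-bonded to N1. The alkyne is terminal: C4 carries the hydrogen and C8 carries the varied group.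

In both members two bonds form, N6-C8 and N2-C4, and no bond breaks as drawn. N1-N6 drops to a single bond, and C8-C4 drops from a triple to a double bond. Note for later: the varied group sits directly on C8, a reacting atom that takes on the new bond to N6.

Each product is a neutral five-membered ring of N2, N1, N6, C8 and C4. The acetyl group stays on N2, the two methyl groups stay on N1 and N6, and the varied group stays on C8.

The numbers compared are barriers at B3LYP-D3(BJ)/def2-SVP in the gas phase; no lower barrier is named where the two lie within 1.0 kcal/mol; both kinds of energy rest on the geometries computed at B3LYP-D3(BJ)/def2-SVP, and the harmonic frequencies are computed there too; the two barriers have the same kind of zero: the separated molecules; the free energies are for 298.15 K, each molecule taken as an ideal gas at 1 atm; at the saddle point the two molecules move as one: of two molecules' translation and rotation only one molecule's is left, and the free energy counts that loss where the electronic energy does not.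

In electronic energy one finds a barrier of 8.2 kcal/mol for the methyl member and of 2.3 kcal/mol for the difluoromethyl member; the gap is 5.9 kcal/mol, and the lower barrier is the difluoromethyl member's.

The methyl member's barrier stands at 22.3 kcal/mol and the difluoromethyl member's at 17.1 kcal/mol in free energy: the two lie 5.2 kcal/mol apart, and the difluoromethyl member has the lower barrier.

The barriers move by +14.1 kcal/mol for the methyl member and by +14.8 kcal/mol for the difluoromethyl member between electronic energy and free energy; the gap, the difluoromethyl member's barrier less the methyl member's, goes from -5.9 kcal/mol to -5.2 kcal/mol: a move of 0.7 kcal/mol.

Over 532 counted pairs, made of 359 reactions of this class, the same change of the kind of energy moves a barrier by 13.1 kcal/mol in the median and a pair's gap by 0.5 kcal/mol, sizes without sign; eight of ten gaps move by 1.0 kcal/mol or less; among the 355 pairs with a called gap in electronic energy the order is the same in free energy for 315, the other way round for 1 and too close to call for 39; this pair is among those counted.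

As for a further pair of this class, take the gap in electronic energy as the estimate of the gap in free energy, usually to within 1.0 kcal/mol; the barriers themselves move at least twice as far: 13.1 kcal/mol in the median against 0.5 kcal/mol; how true the harmonic treatment is lies outside these numbers.

The gap of this pair moves by 0.7 kcal/mol, which lies within the 1.0 kcal/mol that covers eight cases of ten; the pair's order holds: the difluoromethyl member has the lower barrier in electronic energy and in free energy.

How often such an estimate holds was counted on some computed cases of the class; for further cases it may hold less often.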